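`C1CC1[C:9]#[CH:5].C[B:4](C)[Cl:6]`

In the alkyne, C9 carries the three-membered carbon ring and is joined by the triple bond to C5, which carries a single hydrogen. In the boron partner, B4 carries two methyl groups and the chlorine atom Cl6. The ring and both methyl groups stand unchanged on the two sides of the drawing. As drawn, the reaction is `C1CC1[C:9]#[CH:5].C[B:4](C)[Cl:6]>>C[B:4](C)/[C:9](C1CC1)=[CH:5]\[Cl:6]`. As drawn, from left to right, this step is a haloboration of an alkyne, boron and the halogen adding to one side over four centres. Two bonds form, C9-B4 and C5-Cl6, and one breaks, B4-Cl6. The carbon-carbon triple bond of the alkyne is drawn as a double bond in the product. Cl6 therefore leaves B4 and ends on C5, the carbon that carries the hydrogen, while B4 ends on C9, the carbon that carries the ring. What the drawing leaves open is how high the path climbs, where its transition state lies, and how the changes of these bonds are spaced.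

The level is B3LYP-D3(BJ)/def2-SVP in the gas phase, the energies are given in electronic energy and a barrier is counted from the complex of the two partners, unless something else is named. By bond order is meant the Wiberg bond order in the IAO basis, by charge the IAO charge. The three distances among C9, B4, C5 and Cl6 are the ones to look at. 2% into the stretch of the path in which the bonds change, the electronic energy at B3LYP-D3(BJ)/def2-SVP in the gas phase stands at 7.3 kcal/mol above the complex of the two partners; C9-B4 is 2.50 Å long (bond order 0.09), C5-Cl6 is 2.89 Å long (0.01), B4-Cl6 is 1.82 Å long (1.08). Where, along this stretch, does the transition state lie? The transition state comes at 42% of the stretch of the path in which the bonds change. This transition state carries a 22.1 kcal/mol barrier at B3LYP-D3(BJ)/def2-SVP in the gas phase, in electronic energy, above the complex of the two partners. Beside it stands a 23.9 kcal/mol barrier at ωB97M-V/def2-TZVP//B3LYP-D3(BJ)/def2-SVP in the gas phase, in electronic energy, above the complex of the two partners. The path has a single stage. How far have the three bonds moved at the transition state? At the transition state the three forming and breaking bonds stand, on average, at 44% of their change in bond order; under 40% counts as early and over 60% as late, so it is central; the per cent of the stretch measures something else, the place on the way. Which has come further there, C9-B4 or C5-Cl6? At the transition state, C5-Cl6 is less advanced than C9-B4. And how does C9-B4 stand against B4-Cl6? At the transition state, C9-B4 is further along than B4-Cl6. Do C5-Cl6 and B4-Cl6, the two bonds at Cl6, change together or one after the other? Along the path C5-Cl6 and B4-Cl6 change together. By what place on the stretch has each bond made half of its change? C9-B4 has made half of its change by 36% of the stretch of the path in which the bonds change; C5-Cl6 has made half of its change by 50% of that stretch; B4-Cl6 has made half of its change by 50% of that stretch. B4 and Cl6 are the atoms to look at next. 50% into the stretch of the path in which the bonds change, the electronic energy at B3LYP-D3(BJ)/def2-SVP in the gas phase stands at 20.5 kcal/mol above the complex of the two partners; C9-B4 is 1.65 Å long (bond order 0.73), C5-Cl6 is 2.23 Å long (0.52), B4-Cl6 is 2.10 Å long (0.60). At 50% of that stretch the path is not yet at its end: the energy there lies 27.0 kcal/mol above the minimum at the product end of the path. The step as a whole has a reaction energy of -6.5 kcal/mol at B3LYP-D3(BJ)/def2-SVP in the gas phase, in electronic energy, between the minima at the two ends of the path.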